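`Fc1ccccc1[C:9]([CH:7]=[C:4]=[O:8])=[O:3].C[C:2]#[CH:1]>>C[c:2]1[o:3][c:9](-c2ccccc2F)[cH:7][c:4](=[O:8])[cH:1]1`

`Fc1ccccc1[C:9]([CH:7]=[C:4]=[O:8])=[O:3].CO[C:2]#[CH:1]>>CO[c:2]1[o:3][c:9](-c2ccccc2F)[cH:7][c:4](=[O:8])[cH:1]1`

The pair shown is made of two reactions of a single class: each time, from left to right as drawn, a [4+2] cycloaddition of an alpha-oxoketene with an alkyne to a 4H-pyran-4-one.

Same in both: the left-hand side holds the alpha-oxoketene `Fc1ccccc1[C:9]([CH:7]=[C:4]=[O:8])=[O:3]`. Its ketone oxygen O3 sits on C9, which also carries the fluorophenyl ring and is bonded to C7, and C7 is the start of the ketene unit C7, C4, O8. The other molecule on the left is a terminal alkyne, C2 triple-bonded to C1, with a hydrogen on C1: `C[C:2]#[CH:1]` in the methyl member, `CO[C:2]#[CH:1]` in the methoxy member. The right-hand side is one molecule, `C[c:2]1[o:3][c:9](-c2ccccc2F)[cH:7][c:4](=[O:8])[cH:1]1` for the methyl member and `CO[c:2]1[o:3][c:9](-c2ccccc2F)[cH:7][c:4](=[O:8])[cH:1]1` for the methoxy member, with a six-membered ring of O3, C2, C1, C4, C7 and C9.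

The right-hand side has two bonds that the left-hand side lacks: O3-C2 forms and C4-C1 forms, and these two close the ring. No pair of bonded atoms comes apart. What is gone is multiple bonding: O3-C9 drops to a single bond, and so does C7-C4. C2-C1, triple on the left, is a double bond on the right. C9-C7 rises to a double bond.

The one changed group is the substituent on C2: a methyl group in the methyl member, a methoxy group in the methoxy member. It sits directly on C2 on both sides, so on an atom whose bonds change: on the left an alkyne carbon, on the right the ring carbon bonded to O3 and C1. In the methoxy member the group's oxygen is the atom attached to C2; in the methyl member, the group's carbon.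

Both reaction energies are defined alike: the difference between the separate, relaxed molecules of the two sides, with the left-hand side subtracted; a difference of 1.0 kcal/mol or less is too close to call; above that, the lower reaction energy is the more negative or less positive one; only the kind of energy changes; level and medium stay B3LYP-D3(BJ)/def2-SVP and the gas phase; neither kind of energy has structures of its own: structures and harmonic frequencies are those of B3LYP-D3(BJ)/def2-SVP; free energy is meant at 298.15 K, with each molecule as an ideal gas at 1 atm; two molecules end as one in both reactions: translation and rotation are given up for vibration, a loss of entropy that the free energy counts and the electronic energy does not.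

In electronic energy the reaction energy of the methyl member is -62.6 kcal/mol and that of the methoxy member -74.9 kcal/mol: a difference of 12.3 kcal/mol, and the methoxy member lies lower.

The reaction energies in free energy are -44.7 kcal/mol (the methyl member) and -55.3 kcal/mol (the methoxy member): a difference of 10.6 kcal/mol, and the methoxy member lies lower.

Subtracting the methyl member's reaction energy from the methoxy member's gives the energy of a formal exchange: the methoxy member's reaction forwards, the methyl member's backwards.

From electronic energy to free energy, +17.9 kcal/mol is the shift of the methyl member's reaction energy and +19.6 kcal/mol that of the methoxy member's; the difference between the two changes by 1.7 kcal/mol, from -12.3 kcal/mol to -10.6 kcal/mol.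

From 231 reactions of this class 335 pairs were formed and counted: by size, reaction energies shift by 18.8 kcal/mol in the median and differences change by 0.5 kcal/mol; eight in ten differences change by no more than 1.1 kcal/mol; 218 pairs can be ranked in electronic energy, and in free energy the ranking is unchanged in 202, reversed in none and lost, as too close, in 16; this pair is one of the pairs counted for the class.

Given a further pair from this class, carry the difference in electronic energy over unchanged; eight times out of ten the difference in free energy lies within 1.1 kcal/mol of that; the lower member stays the lower in 202 of 218 pairs that can be ranked; one reaction energy alone shifts by 18.8 kcal/mol in the median, at least double the 0.5 kcal/mol of a difference; the 1.1 kcal/mol reflects how the differences scatter, not how accurate the harmonic treatment is.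

For this pair the rule is off by 1.7 kcal/mol, a miss outside the 1.1 kcal/mol that covers eight pairs in ten; the ranking is the same both times: the methoxy member lies lower in electronic energy and in free energy.

How often such an estimate holds was counted on some computed cases of the class; for further cases it may hold less often.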